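In `CC(=O)[C:9]#[N+:6][S-:5].c1csc([CH:3]=[O:2])c1>>CC(=O)[C:9]1=[N:6][S:5][O:2][C@@H:3]1c1cccs1` an acetyl group sits on C9 of one molecule, and a thiophene ring, joined through the carbon next to its own sulfur, sits on C3 of the other. C9 is triply bonded to N6, which carries the formal positive charge; N6 is joined to S5, which carries the formal negative charge. C3 is an aldehyde carbon: it bears one hydrogen and is doubly bonded to O2.

The step drawn here, read from left to right, is a 1,3-dipolar cycloaddition of a nitrile sulfide to a carbonyl group.

This way round is one of two ways in which these two partners could add; calculation alone does not settle which way such partners take in an experiment.

Which atoms meet which? The chain of C9, N6 and S5 has two ends, and the carbonyl group has two atoms. C9 meets C3 and S5 meets O2. Two bonds form: C9-C3 joins the two carbons, and S5-O2 joins sulfur to oxygen.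

What becomes of the bonds already present? C3-O2 drops to a single bond. C9-N6, drawn triple in the reactant, is drawn double in the product, and the product's drawing carries no formal charges.

What is new in the product? A five-membered ring now stands there, with its sulfur between nitrogen and oxygen. C3 now bears four different groups, namely hydrogen, the thiophene ring, O2 and C9, and is drawn with one defined configuration. C9 now bears the acetyl group, N6 and C3.

B3LYP-D3(BJ)/def2-SVP for energies, geometries and harmonic frequencies alike, ideal gases at 298.15 K and 1 atm each; in this class two molecules meet at the saddle point, and barriers count from the separated molecules.

From electronic to Gibbs free energy a barrier adds three changes: zero-point energy, thermal enthalpy, and entropy times minus the temperature.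

In free energy the barrier of this step reads 25.0 kcal/mol, in electronic energy 10.7 kcal/mol: they differ by the correction, +14.3 kcal/mol.

At the saddle point the two partners travel and tumble as one body; the free motion that is lost shows in the entropy term, +14.1 kcal/mol by itself.

Among 52 steps of this class the correction runs from +12.3 kcal/mol to +15.1 kcal/mol in four cases of five, with +13.8 kcal/mol as its median; the step told here lies inside that range.

The electronic barrier of a further step, raised by 13.8 kcal/mol, estimates the barrier in free energy; the margin, 1.5 kcal/mol, was enough for at least four in five counted steps.

Here: 10.7 kcal/mol plus 13.8 kcal/mol makes 24.5 kcal/mol, against 25.0 kcal/mol computed: 0.5 kcal/mol apart, inside the margin.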